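The bonds to be made and broken are read from the reaction as drawn, `O=[C:1]1[CH:8]=[C:6](Cl)[C@@H:3]1C1CC1>>O=[C:1]=[CH:8]/[C:6](Cl)=[CH:3]/C1CC1`. The reactant holds a four-membered ring of C1, C8, C6 and C3. C1 carries the carbonyl oxygen, C6 the chlorine, and C3 a hydrogen and the cyclopropyl group, with a double bond between C8 and C6. C1-C3 breaks, and that opens the ring. No pair of atoms becomes newly bonded; the other changes lie in bonds already present. C1-C8 rises to a double bond, C6-C3 rises to a double bond, and C8-C6 drops to a single bond. The oxygen stays on C1, so C1 ends up with two double bonds, one to the oxygen and one to C8. The carbon-chlorine bond and the three-membered ring of the cyclopropyl group appear on both sides as drawn.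

The step drawn here, read from left to right, is an electrocyclic ring opening of a cyclobutenone to a vinylketene.

The saddle point between these two structures and the minima on both sides were optimised at B3LYP-D3(BJ)/def2-SVP, and each further level is a single point on those geometries. How high is the barrier of this step? How far does the number differ from level to level? The level is B3LYP-D3(BJ)/def2-SVP in the gas phase and the energies are given in electronic energy, unless something else is named; a barrier is counted from the reactant at its lowest located minimum. The calculation arrives at a barrier in electronic energy above the reactant at its lowest located minimum at B3LYP-D3(BJ)/def2-SVP in the gas phase that comes to 22.3 kcal/mol. Take now the level that differs from this one in basis set alone. Its single point returns a barrier in electronic energy above the reactant at its lowest located minimum at B3LYP-D3(BJ)/def2-TZVP//B3LYP-D3(BJ)/def2-SVP in the gas phase that comes to 20.4 kcal/mol. Next stands the level that differs in both functional and basis set. Its single point delivers a barrier in electronic energy above the reactant at its lowest located minimum at M06-2X/6-311+G(d,p)//B3LYP-D3(BJ)/def2-SVP in the gas phase that comes to 25.3 kcal/mol.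

What do the two sides of the step come to, taken level by level? The geometries of the reactant and the product supply the answer. The step as drawn carries a -4.7 kcal/mol reaction energy in electronic energy between the separate, relaxed molecules of the two sides at B3LYP-D3(BJ)/def2-SVP in the gas phase. The single point with the other basis set returns a -6.8 kcal/mol reaction energy in electronic energy between the separate, relaxed molecules of the two sides at B3LYP-D3(BJ)/def2-TZVP//B3LYP-D3(BJ)/def2-SVP in the gas phase. The single point with the other functional and basis set delivers a -2.9 kcal/mol reaction energy in electronic energy between the separate, relaxed molecules of the two sides at M06-2X/6-311+G(d,p)//B3LYP-D3(BJ)/def2-SVP in the gas phase.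

There remains the size of each shift in the barrier against the level of the geometries, in the same order of levels. In electronic energy in the gas phase, the change from B3LYP-D3(BJ)/def2-SVP to B3LYP-D3(BJ)/def2-TZVP//B3LYP-D3(BJ)/def2-SVP lowers the barrier, counted from the reactant at its lowest located minimum, by 1.9 kcal/mol. In electronic energy in the gas phase, the change from B3LYP-D3(BJ)/def2-SVP to M06-2X/6-311+G(d,p)//B3LYP-D3(BJ)/def2-SVP raises the barrier, counted from the reactant at its lowest located minimum, by 3.0 kcal/mol.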